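How far does the barrier of this step differ from one level of theory to the next?

Two new bonds are needed in `CC/[CH:2]=[N+:6](/C)[O-:1].CO[C:9](C)=[CH2:5]>>CC[C@@H:2]1[N:6](C)[O:1][CH2:5][C@:9]1(C)OC`: C2-C9 forms and O1-C5 forms. The double bonds C2-N6 and C9-C5 each drop to a single bond in the same step. Look at the atoms involved. C2 carries an ethyl group and a hydrogen, and N6 carries a methyl group, the positive charge and O1 with its negative charge. On the other partner, C9 carries a methyl group and a methoxy group, while C5 is a methylene end. The product `CC[C@@H:2]1[N:6](C)[O:1][CH2:5][C@:9]1(C)OC` holds a five-membered ring of C2, N6, O1, C5 and C9.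

As drawn, from left to right, this step is a 1,3-dipolar cycloaddition of a nitrone to an alkene.

At the saddle point the reacting atoms form a ring of five atoms, and this transition state is endo. That saddle point and the minima on both sides were optimised at B3LYP-D3(BJ)/def2-SVP, and every other level here is a single point on those geometries. What does each other level do to the barrier? How high is the barrier at each level? And what reaction energy comes with each?

What follows is electronic energy at B3LYP-D3(BJ)/def2-SVP in the gas phase, with each barrier counted from the separated molecules, wherever nothing else is named. Begin with a change of basis set alone: in electronic energy in the gas phase, the change from B3LYP-D3(BJ)/def2-SVP to B3LYP-D3(BJ)/def2-TZVP//B3LYP-D3(BJ)/def2-SVP raises the barrier, counted from the separated molecules, by 6.3 kcal/mol. Now take a change of functional at the original basis set: in electronic energy in the gas phase, the change from B3LYP-D3(BJ)/def2-SVP to PBE0-D3(BJ)/def2-SVP//B3LYP-D3(BJ)/def2-SVP moves the barrier, counted from the separated molecules, by 0.7 kcal/mol: the two values count as about the same. Another functional at that basis set comes next: in electronic energy in the gas phase, the change from B3LYP-D3(BJ)/def2-SVP to ωB97X-D/def2-SVP//B3LYP-D3(BJ)/def2-SVP raises the barrier, counted from the separated molecules, by 2.5 kcal/mol. The fourth level changes both functional and basis set: in electronic energy in the gas phase, the change from B3LYP-D3(BJ)/def2-SVP to ωB97X-D/def2-TZVP//B3LYP-D3(BJ)/def2-SVP raises the barrier, counted from the separated molecules, by 8.4 kcal/mol.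

How high, then, is the saddle point at each of them? Keeping the structures of the saddle point and of the minima on both sides as B3LYP-D3(BJ)/def2-SVP gave them, the barrier in electronic energy above the separated molecules in the gas phase is 20.0 kcal/mol at B3LYP-D3(BJ)/def2-SVP, 26.3 kcal/mol at B3LYP-D3(BJ)/def2-TZVP, 19.3 kcal/mol at PBE0-D3(BJ)/def2-SVP, 22.5 kcal/mol at ωB97X-D/def2-SVP and 28.4 kcal/mol at ωB97X-D/def2-TZVP.

Now the reaction energies, in the same order of levels. The step starts this list with a -19.9 kcal/mol reaction energy between the separate, relaxed molecules of the two sides, in electronic energy at B3LYP-D3(BJ)/def2-SVP in the gas phase. Next stands a -11.9 kcal/mol reaction energy between the separate, relaxed molecules of the two sides, in electronic energy at B3LYP-D3(BJ)/def2-TZVP//B3LYP-D3(BJ)/def2-SVP in the gas phase. The third entry is a -26.1 kcal/mol reaction energy between the separate, relaxed molecules of the two sides, in electronic energy at PBE0-D3(BJ)/def2-SVP//B3LYP-D3(BJ)/def2-SVP in the gas phase. After it comes a -26.5 kcal/mol reaction energy between the separate, relaxed molecules of the two sides, in electronic energy at ωB97X-D/def2-SVP//B3LYP-D3(BJ)/def2-SVP in the gas phase. The list closes with a -19.5 kcal/mol reaction energy between the separate, relaxed molecules of the two sides, in electronic energy at ωB97X-D/def2-TZVP//B3LYP-D3(BJ)/def2-SVP in the gas phase. Endo and exo go by the alkene's methyl group here, and not by its ether group.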